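On seeing the structures, the forecaster thought of a four-centre exchange with nothing to mediate it. The two reactants are `C#[C:4][C:5](C)=O` and `CC[C:8]#[CH:7]`, and the product is the single molecule `C#[C:4]/[CH:7]=[C:8](/CC)[C:5](C)=O`. As drawn, C5-C4 breaks, while C8-C5 forms and C7-C4 forms. In the reactant C5 is the carbonyl carbon and carries a methyl group, C4 belongs to an ethynyl group, C8 bears the ethyl group, and C7 is the terminal carbon of the other alkyne with its one hydrogen.

What height would such a step need? The forecaster reasoned that the orbital arrangement in a ring of four reacting atoms should be unfavourable. It expected that giving up a strong carbon-carbon bond would find scant compensation at the saddle point. The forecaster judged that the barrier should therefore be very high.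

What might soften the cost? The forecaster argued that the acyl carbon C5 could accept density from the alkyne through an empty orbital. It thought that the ethynyl group on C4 could use its own pi system while shifting.

Where would the new bonds stand? The forecaster pictured C4 as a bridge between C5 and C7, and it expected the contact to C7 to be the longer of the two new ones. The bond from C8 to the acyl carbon should, in the forecaster's view, be somewhat further advanced.

How would the transition state look overall? The forecaster reasoned that both new bonds would be partly made and that the old one would be substantially stretched. It concluded that the transition state should be central.

The energies are electronic energies at B3LYP-D3/TZVP in the gas phase, each side as the set optimised it, each molecule on its own: the energies and the saddle point come from the RGD1 data set, which assigned the saddle point to this reaction with a trained classifier and reports no path followed from it at a DFT level. Ours are the bond orders (Wiberg, IAO basis) and the IAO charges, at B3LYP-D3(BJ)/def2-SVP on the set's geometries.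

How close are C8 and C5 at the saddle point? The optimised structure has C8-C5 measuring 1.75 Å at the transition state. On this distance, the forecast of 1.90 Å for C8-C5 was 0.15 Å too long, which counts as a hit.

And the contact between C7 and C4? The same geometry shows C7-C4 measuring 1.96 Å. The forecast of 2.05 Å for C7-C4 was 0.09 Å too long, which counts as a hit.

What of the bond that is given up? The ring of four reacting atoms includes C5-C4 measuring 1.61 Å, and the bond orders add a bond order of 0.77 for C5-C4. For the former triple bond the calculation finds a bond order of 2.11 for C8-C7.

How far has each changing bond come? In shares of the change, C8-C5 stands at 63% of its change in bond order, and C7-C4 stands at 34% of its change in bond order. For the bond being given up, C5-C4 stands at 26% of its change in bond order. Between the two new bonds, at the transition state, C8-C5 is further along than C7-C4. As a measure of evenness the analysis returns a synchronicity of 0.73 at the transition state.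

Where does that place the saddle point between the two sides? The three forming and breaking bonds have made 41% of their change in bond order on average at the transition state. As to its position: the blind forecast that the transition state would be central holds: the saddle point is central.

What separates the two sides in energy? The product side comes out with a reaction energy of -42.6 kcal/mol. For the back reaction there is a 100.1 kcal/mol reverse barrier above the product.

How high, finally, is the forward climb? The saddle point means a 57.5 kcal/mol barrier above the separate reactants. Against that figure, the blind forecast of 85.0 kcal/mol for the barrier was 27.5 kcal/mol too high.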